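`C[C:1](=[O:8])[CH:2]=[C:7]=[O:3].FC(F)(F)[C:4]#[CH:9]>>C[c:1]1[o:8][cH:9][c:4](C(F)(F)F)[c:7](=[O:3])[cH:2]1`

`C[C:1](=[O:8])[CH:2]=[C:7]=[O:3].C[C:4]#[CH:9]>>C[c:1]1[o:8][cH:9][c:4](C)[c:7](=[O:3])[cH:2]1`

One class holds both reactions shown: taken from left to right as drawn, either one is a [4+2] cycloaddition of an alpha-oxoketene with an alkyne to a 4H-pyran-4-one.

One change separates the two drawings: the trifluoromethyl member carries a trifluoromethyl group on C4 where the methyl member carries a methyl group. The left-hand side of each holds two molecules. One is the same alpha-oxoketene in both, a chain with O8 on C1, then C2, then C7 carrying O3. The other is an alkyne whose triple bond joins C4 to C9, with a hydrogen on C9. The right-hand side of each holds one molecule, a six-membered ring running O8, C9, C4, C7, C2, C1, with O3 as a carbonyl oxygen on C7. Both reactions change the same bonds. O8-C9 forms and C7-C4 forms, and these two new bonds close the ring. No bond breaks. O8-C1 drops to a single bond, and so does C2-C7. C9-C4 drops to a double bond, and C1-C2 rises to a double bond. The changed group stands on C4 on both sides, directly on an atom whose bonds change. On the left-hand side C4 is an alkyne carbon; on the right-hand side it is a ring carbon bonded to C7 and C9.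

Lower means further towards the negative; at 1.0 kcal/mol or less apart, two reaction energies are too close to call; both reaction energies are defined alike: the difference between the separate, relaxed molecules of the two sides, with the left-hand side subtracted; what is compared throughout is the electronic reaction energy at B3LYP-D3(BJ)/def2-SVP; the structures of reactants and products were optimised once, in the gas phase, and both media use them.

In the gas phase, -68.6 kcal/mol is computed as the reaction energy of the trifluoromethyl member, -63.1 kcal/mol as that of the methyl member; the trifluoromethyl member's reaction energy is the lower of the two, by 5.5 kcal/mol.

The trifluoromethyl member's reaction energy in a conductor-like polarizable continuum model of toluene amounts to -68.7 kcal/mol, the methyl member's to -62.2 kcal/mol, so that the trifluoromethyl member lies 6.5 kcal/mol lower.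

Run the methyl member's reaction forwards and the trifluoromethyl member's backwards, on paper: the energy of that exchange is the methyl member's reaction energy less the trifluoromethyl member's.

The shifts from the gas phase to the conductor-like model of toluene are -0.1 kcal/mol (the trifluoromethyl member) and +0.9 kcal/mol (the methyl member); with its sign, the difference is +5.5 kcal/mol before and +6.5 kcal/mol after the change, 1.0 kcal/mol apart.

For 333 pairs from 229 reactions of the class, a reaction energy shifts by 0.6 kcal/mol in the median, a difference by 0.2 kcal/mol (sizes only); eight in ten differences change by 0.5 kcal/mol at most; of 217 pairs with a lower member in the gas phase, that member is still the lower in the conductor-like model of toluene in 207, the other one in none, and the call is too close in 10; this pair is part of that count.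

If the pair is a new one of this class, the difference in the gas phase serves as the estimate in the conductor-like model of toluene, to within 0.5 kcal/mol eight times out of ten; the lower member stays the lower in 207 of 217 pairs that can be ranked; the 0.2 kcal/mol of a difference compares with 0.6 kcal/mol for a reaction energy on its own: at least double; the accuracy of the continuum model is not what these counts test.

For this pair the rule is off by 1.0 kcal/mol, a miss outside the 0.5 kcal/mol that covers eight pairs in ten; the trifluoromethyl member stays the lower member, in the gas phase and in the conductor-like model of toluene.

How often such an estimate holds was counted on some computed cases of the class; for further cases it may hold less often.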